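`N#C[C@@H:8]1[C:2](=O)[CH:7]=[C:1]1c1ncco1`

The bonds to be made and broken lie among C1, C2, C7 and C8 of the labelled reaction `N#C[C@@H:8]1[C:2](=O)[CH:7]=[C:1]1c1ncco1>>N#C/[CH:8]=[C:1](\c1ncco1)[CH:7]=[C:2]=O`. The step drawn here, read from left to right, is an electrocyclic ring opening of a cyclobutenone to a vinylketene. The bond to be broken is C2-C8, the ring bond between the carbonyl carbon C2 and the neighbouring carbon C8; no bond forms between atoms that are unconnected on the reactant side. The reactant `N#C[C@@H:8]1[C:2](=O)[CH:7]=[C:1]1c1ncco1` is a four-membered carbocycle closed by C8, C2, C7 and C1, with a ketone at C2 and a double bond between C7 and C1. The product `N#C/[CH:8]=[C:1](/[CH:7]=[C:2]=O)c1ncco1` is an open chain running C8, C1, C7, C2 and ending in the ketene oxygen on C2. C7-C1 drops to a single bond. C1-C8 rises to a double bond. C2-C7 rises to a double bond, and C2 becomes a ketene carbon with two double bonds. C8 carries the cyano group and one hydrogen; it is a stereocentre in the reactant and an alkene carbon in the product. C1 carries the oxazole ring, attached through the ring carbon between nitrogen and oxygen, and C7 carries one hydrogen. The new C1-C8 double bond has a defined geometry as drawn: the cyano group on C8 and the oxazole ring on C1 stand on the same side, the cyano group and C7 on opposite sides. Everything here is at B3LYP-D3(BJ)/def2-SVP in the gas phase, the geometries and harmonic frequencies too; in this class one molecule becomes another; a reaction energy here is the product side's energy less the reactant side's, taken between the minima at the two ends of the path. This step has an electronic reaction energy of -8.4 kcal/mol; with zero-point energy it stands at -9.2 kcal/mol: a correction of -0.8 kcal/mol. The correction is a change in zero-point energy, the energy that every vibration keeps even at absolute zero: as many molecules leave as entered, and what changes is how stiff the vibrations are. Taking every class together, over 550 computed steps in which one molecule becomes another, none larger than 23 non-hydrogen atoms, the median correction is +0.3 kcal/mol, four in five from -1.0 kcal/mol to +2.1 kcal/mol; for a step whose class is not counted, that gives: the electronic reaction energy as it stands, margin 1.8 kcal/mol. In this class by itself 127 steps are counted: a median correction of -0.9 kcal/mol, with four in five from -1.3 kcal/mol to -0.5 kcal/mol; this step's own correction lies inside that range. With the class known, take 0.9 kcal/mol off a further step's electronic reaction energy to get the one with zero-point energy, with a margin of 0.4 kcal/mol, that range's farthest reach from its median; such a margin covers the correction alone and says nothing of how accurate either reaction energy is. On this step the coarser rule adds nothing: -8.4 kcal/mol against -9.2 kcal/mol computed, 0.8 kcal/mol apart, inside the coarser rule's margin of 1.8 kcal/mol. Worked with the class's median, -8.4 kcal/mol less 0.9 kcal/mol comes to -9.3 kcal/mol, 0.1 kcal/mol from the computed -9.2 kcal/mol, inside the class's margin of 0.4 kcal/mol; the nearer estimate is the class's.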